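A: Take `[CH2:5]=[CH:6][CH2:7][O:2][c:11]1c[cH:10][cH:8][c:9](-c2ccccc2F)[cH:3]1` as drawn. C11 carries the ether oxygen O2, and O2 carries the allyl chain C7, C6, C5. Both ring neighbours of C11 bear hydrogen; the one that reacts is C3, which stands next to C9, and C9 bears the fluorophenyl ring.

B: And what has moved in `C=CC[C@H]1C(=O)C=CC=C1c1ccccc1F`?

A: The allyl chain now sits on C3, through its other end. C3-C5 is the new bond, O2-C7 breaks, C11-O2 rises to a double bond and C3-C11 drops to a single bond. In the chain, C7-C6 rises to a double bond and C6-C5 drops to a single bond. In the ring, C8-C9 rises to a double bond and C10-C8 drops to a single bond.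

B: What shape does that take at the transition state?

A: A chair, with six of the labelled atoms in its ring.

B: What would one expect before any calculation?

A: The forecaster reasoned that the new carbonyl should pay for part of the cost. It expected the benzene ring's lost stabilisation to leave the product above the ether. It thought that conjugation with the fluorophenyl ring would keep that cost from growing. For the barrier, it argued that the allyl end should have to pass close to the fluorophenyl ring on its way to C3, and that this should push the barrier up.

B: How high, then?

A: The level is ωB97M-V/def2-TZVP//B3LYP-D3(BJ)/def2-SVP in the gas phase and the energies are given in electronic energy, unless something else is named; a barrier is counted from the reactant at its lowest located minimum. For this chair the calculation gives a barrier of 39.2 kcal/mol in electronic energy above the reactant at its lowest located minimum at ωB97M-V/def2-TZVP//B3LYP-D3(BJ)/def2-SVP in the gas phase. The blind forecast of 33.5 kcal/mol for the barrier in electronic energy above the reactant at its lowest located minimum at ωB97M-V/def2-TZVP//B3LYP-D3(BJ)/def2-SVP in the gas phase came out 5.7 kcal/mol too low.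

B: Where else can the count start?

A: A second zero yields a barrier of 38.6 kcal/mol in electronic energy above the minimum at the reactant end of the path at ωB97M-V/def2-TZVP//B3LYP-D3(BJ)/def2-SVP in the gas phase.

B: And other levels?

A: On the geometries optimised at B3LYP-D3(BJ)/def2-SVP, the saddle point's and those of the minima on both sides, the barrier in electronic energy above the reactant at its lowest located minimum in the gas phase comes to 33.2 kcal/mol at B3LYP-D3(BJ)/def2-SVP, 31.1 kcal/mol at B3LYP-D3(BJ)/def2-TZVP, 34.6 kcal/mol at PBE0-D3(BJ)/def2-TZVP, 39.1 kcal/mol at ωB97X-D/def2-TZVP and 39.2 kcal/mol at ωB97M-V/def2-TZVP.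

B: How large is each shift against the level of the geometries?

A: Taking them in turn, going from B3LYP-D3(BJ)/def2-SVP to B3LYP-D3(BJ)/def2-TZVP//B3LYP-D3(BJ)/def2-SVP, in electronic energy in the gas phase, lowers the barrier, counted from the reactant at its lowest located minimum, by 2.1 kcal/mol. Next, going from B3LYP-D3(BJ)/def2-SVP to PBE0-D3(BJ)/def2-TZVP//B3LYP-D3(BJ)/def2-SVP, in electronic energy in the gas phase, raises the barrier, counted from the reactant at its lowest located minimum, by 1.4 kcal/mol. Finally, going from B3LYP-D3(BJ)/def2-SVP to ωB97X-D/def2-TZVP//B3LYP-D3(BJ)/def2-SVP, in electronic energy in the gas phase, raises the barrier, counted from the reactant at its lowest located minimum, by 5.9 kcal/mol.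

B: And the far end of the step?

A: The step comes with a reaction energy of 8.2 kcal/mol in electronic energy between the separate, relaxed molecules of the two sides at ωB97M-V/def2-TZVP//B3LYP-D3(BJ)/def2-SVP in the gas phase. The blind forecast of 9.0 kcal/mol for the reaction energy in electronic energy between the separate, relaxed molecules of the two sides at ωB97M-V/def2-TZVP//B3LYP-D3(BJ)/def2-SVP in the gas phase came out 0.8 kcal/mol too high, which counts as a hit.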